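I start with the drawing: `c1cc(C2CCCC2)c[c:5]([N+:6]#[C-:2])c1>>c1cc(C2CCCC2)c[c:5]([C:2]#[N:6])c1`. C5 is a ring carbon and it carries the isocyano group. N6 sits on C5, and C2 is the outer atom. A cyclopentyl group sits on the same ring, meta to C5. On the right, C2 sits on C5 and N6 is the outer atom. So C5-C2 forms and C5-N6 breaks. As drawn, from left to right, this step is a rearrangement of an isocyanide to a nitrile.

How high is the climb, and where does it end? I go through the forecaster's reasoning. The forecaster pictured C5 moving from N6 to C2 with the carbon-nitrogen triple bond intact. It reasoned that the meta cyclopentyl group should have practically no effect on the barrier or the reaction energy. It expected an aryl group to migrate somewhat more readily than a saturated alkyl group. It judged that a carbon-carbon bond plus a cyano triple bond would be much stronger than the divalent isocyanide carbon. It expected an exothermic step. It thought the ring should trim the energy released slightly because the isocyanide would already gain some conjugation from the ring.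

I fix my terms now: unless something else is named, an energy here is an electronic energy at ωB97M-V/def2-TZVP on geometries from B3LYP-D3(BJ)/def2-SVP in the gas phase, and a barrier is counted from the reactant at its lowest located minimum. The calculation arrives at a barrier in electronic energy above the reactant at its lowest located minimum at ωB97M-V/def2-TZVP//B3LYP-D3(BJ)/def2-SVP in the gas phase that comes to 37.1 kcal/mol. The blind forecast of 38.0 kcal/mol for the barrier in electronic energy above the reactant at its lowest located minimum at ωB97M-V/def2-TZVP//B3LYP-D3(BJ)/def2-SVP in the gas phase lies 0.9 kcal/mol over the calculated value and counts as a hit.

Now I walk through the kinds of energy. Zero-point energy is the vibrational energy a molecule keeps even in its lowest vibrational state. With that term included, I write down a barrier in electronic energy with zero-point energy above the reactant at its lowest located minimum at ωB97M-V/def2-TZVP//B3LYP-D3(BJ)/def2-SVP in the gas phase that comes to 35.5 kcal/mol. On to the next kind. I note a barrier in enthalpy above the reactant at its lowest located minimum at ωB97M-V/def2-TZVP//B3LYP-D3(BJ)/def2-SVP in the gas phase that comes to 35.4 kcal/mol. Then free energy with harmonic modes. I get a barrier in free energy (harmonic, 1 atm) above the reactant at its lowest located minimum at ωB97M-V/def2-TZVP//B3LYP-D3(BJ)/def2-SVP in the gas phase that comes to 35.9 kcal/mol. Now the standard state changes. I note a barrier in free energy (harmonic, 1 M) above the reactant at its lowest located minimum at ωB97M-V/def2-TZVP//B3LYP-D3(BJ)/def2-SVP in the gas phase that comes to 35.9 kcal/mol. Low modes get their own treatment next. Here I have a barrier in free energy (low modes after Grimme, 1 atm) above the reactant at its lowest located minimum at ωB97M-V/def2-TZVP//B3LYP-D3(BJ)/def2-SVP in the gas phase that comes to 35.7 kcal/mol. And the other standard state once more. I record a barrier in free energy (low modes after Grimme, 1 M) above the reactant at its lowest located minimum at ωB97M-V/def2-TZVP//B3LYP-D3(BJ)/def2-SVP in the gas phase that comes to 35.7 kcal/mol. Going from electronic energy to free energy (low modes after Grimme, 1 M) at B3LYP-D3(BJ)/def2-SVP in the gas phase lowers the barrier, counted from the reactant at its lowest located minimum, by 1.4 kcal/mol.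

Where does the count start? So far it starts at the reactant's lowest minimum. The minimum at the reactant end of the path is a starting point of its own. Here the calculation yields a barrier in electronic energy above the minimum at the reactant end of the path at ωB97M-V/def2-TZVP//B3LYP-D3(BJ)/def2-SVP in the gas phase that comes to 37.1 kcal/mol.

Now where the step leads. The calculation ends on a -19.7 kcal/mol reaction energy in electronic energy between the minima at the two ends of the path at ωB97M-V/def2-TZVP//B3LYP-D3(BJ)/def2-SVP in the gas phase. A second count brings a -19.7 kcal/mol reaction energy in electronic energy between the separate, relaxed molecules of the two sides at ωB97M-V/def2-TZVP//B3LYP-D3(BJ)/def2-SVP in the gas phase. I also note a -19.2 kcal/mol reaction energy in electronic energy between the minima at the two ends of the path at B3LYP-D3(BJ)/def2-SVP in the gas phase. The blind forecast of -21.0 kcal/mol for the reaction energy in electronic energy between the separate, relaxed molecules of the two sides at ωB97M-V/def2-TZVP//B3LYP-D3(BJ)/def2-SVP in the gas phase lies 1.3 kcal/mol under the calculated value and counts as a hit.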